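`[CH:6]#[N+:9][NH-:4].C[C:5](C1CCCC1)=[CH2:7]`

Right, the ring. Five atoms carry all the change here: C6, N9, N4, C5 and C7. I write the step down as drawn: `[CH:6]#[N+:9][NH-:4].C[C:5](C1CCCC1)=[CH2:7]>>C[C@:5]1(C2CCCC2)[NH:4][N:9]=[CH:6][CH2:7]1`. As drawn, from left to right, this step is a 1,3-dipolar cycloaddition of a nitrile imine to an alkene.

I take the left partner now. It is a chain of three atoms. C6 bears one hydrogen and is triply bonded to N9. N9 carries the formal plus charge. N4 bears one hydrogen and the formal minus charge. Done with that one.

The right partner is an alkene. C7 is its methylene end. C5 is the other alkene carbon, and it carries a methyl group and a cyclopentyl group.

Now the bonds. Two bonds form: C6-C7 and N4-C5. C7-C5 drops to a single bond. C6-N9 is drawn triple on the left and double on the right. I count the hydrogens next. None moves: C6 keeps one, N4 keeps one, C7 keeps two.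

The drawn product is a ring of five atoms. C5 there carries four different groups: the methyl group, the cyclopentyl group, N4 and C7. That is the whole inventory of the structures. I commit to it.

Energies come next, and I fix the terms for them: unless the sentence names something else, read every energy as electronic energy at B3LYP-D3(BJ)/def2-SVP in the gas phase and every barrier as measured from the complex of the two partners. The same goes for the bonds: charges are IAO charges and bond orders are Wiberg bond orders in the IAO basis.

I put my eye on the pairs C6-C7 and N4-C5. 25% into the stretch of the path in which the bonds change, the electronic energy at B3LYP-D3(BJ)/def2-SVP in the gas phase stands at 9.4 kcal/mol above the complex of the two partners; C6-C7 is 2.32 Å long (bond order 0.23), N4-C5 is 2.57 Å long (0.14).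

Where does the transition state lie? The transition state comes at 28% of the stretch of the path in which the bonds change.

How high is that saddle point? The calculation puts it at a barrier of 9.5 kcal/mol above the complex of the two partners, in electronic energy at B3LYP-D3(BJ)/def2-SVP in the gas phase. Beside that stands a barrier of 11.8 kcal/mol above the complex of the two partners, in electronic energy at ωB97M-V/def2-TZVP//B3LYP-D3(BJ)/def2-SVP in the gas phase.

Is this transition state early or late? Early or late is judged here by the bond orders: on average the two forming bonds have come 22% of their way at the transition state (early under 40%, late over 60%), which makes it early; the place on the way, in per cent of the stretch, is a second measure.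

I note the shape of the path as well. Along the path the bonds change in one stage.

Now I go back to the pair C6-C7 and the pair N4-C5. 49% into the stretch of the path in which the bonds change, the electronic energy at B3LYP-D3(BJ)/def2-SVP in the gas phase stands at 2.7 kcal/mol above the complex of the two partners; C6-C7 is 1.96 Å long (bond order 0.62), N4-C5 is 2.35 Å long (0.40).

At 49% of that stretch the path is not yet at its end: the energy there lies 60.9 kcal/mol above the minimum at the product end of the path. For the whole step the calculation gives a reaction energy of -58.2 kcal/mol between the minima at the two ends of the path, in electronic energy at B3LYP-D3(BJ)/def2-SVP in the gas phase.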